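`C/[CH:4]=[CH:7]/[CH:8]=[CH2:6].C1COC([CH:2]=[O:1])O1`

The ring where the bonds change has six atoms: C6, C8, C7, C4, O1 and C2, in that order around, with C2 closing back onto C6. All five members of this series go through such a ring at the transition state. I'll use the methyl member, drawn out with its labels, as my reference: `C/[CH:4]=[CH:7]/[CH:8]=[CH2:6].C1COC([CH:2]=[O:1])O1>>C[C@H:4]1[CH:7]=[CH:8][CH2:6][C@@H:2](C2OCCO2)[O:1]1`.

Two molecules go in, the diene `[CH2:6]=[CH:8]/[CH:7]=[CH:4]/C` and the aldehyde `[O:1]=[CH:2]C1OCCO1`. The aldehyde is the same molecule in every member. Atom by atom on the diene: C6 is the methylene end, C8 and C7 are the two inner carbons, and C4 is the other end, the one that carries a group. Two bonds form. C6-C2 forms between the methylene end and the aldehyde carbon, and C4-O1 forms between the other diene end and the aldehyde oxygen. Nothing is drawn as breaking outright. The rest is a change of order along the ring: C2-O1 drops to a single bond, C6-C8 drops to a single bond, C7-C4 drops to a single bond, and C8-C7 rises to a double bond. What comes out is `C[C@H:4]1[CH:7]=[CH:8][CH2:6][C@@H:2](C2OCCO2)[O:1]1`, a new six-membered ring with one oxygen in it and its one double bond between C7 and C8. C2 also carries a five-membered ring with two oxygens, and that ring stands outside the reacting atoms in every member.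

What varies is the group on C4. That puts the change directly on a reacting atom, the diene carbon that ends up bonded to O1, and in the product the group sits on the ring carbon next to the ring oxygen. Besides the methyl diene, the other four are the fluoro member `C=C/C=C/F`, the methylthio member `C=C/C=C/SC`, the methoxymethyl member `C=C/C=C/COC` and the 2-furyl member `C=C/C=C/c1ccco1`.

Sorting them by the atom bonded directly to C4 gives three groups. Carbon stands there in the methyl, methoxymethyl and 2-furyl members, fluorine in the fluoro member, sulfur in the methylthio member. Within the carbon three, the drawings still differ: the methyl carbon bears hydrogens alone, the methoxymethyl carbon bears an oxygen one bond further out, and the 2-furyl member joins C4 through a carbon of a five-membered ring with one oxygen and two double bonds. The ring size at the transition state and the atoms that take up the new bonds are common to all five.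

Open questions for later me. How high is each barrier, and how wide is the spread? Which other quantity changes from member to member along with the barrier: the reaction energy, a length, how far a bond has come, a charge?

One convention for this whole note: what follows is electronic energy at ωB97M-V/def2-TZVP on geometries from B3LYP-D3(BJ)/def2-SVP in the gas phase, with each barrier counted from the separated molecules, wherever nothing else is named.

Start by setting the methyl member beside the fluoro member: the barrier in electronic energy above the separated molecules at ωB97M-V/def2-TZVP//B3LYP-D3(BJ)/def2-SVP in the gas phase for the methyl member, 16.4 kcal/mol, and that for the fluoro member, 16.1 kcal/mol, are about the same. Within the other two carbon groups, the barrier in electronic energy above the separated molecules at ωB97M-V/def2-TZVP//B3LYP-D3(BJ)/def2-SVP in the gas phase for the methoxymethyl member, 15.6 kcal/mol, is lower than that for the 2-furyl member, 17.0 kcal/mol. That leaves the sulfur case. The lowest barrier in electronic energy above the separated molecules at ωB97M-V/def2-TZVP//B3LYP-D3(BJ)/def2-SVP in the gas phase in the series is 13.6 kcal/mol, for the methylthio member. Across the five, the calculation arrives at a range of 3.4 kcal/mol between the lowest and the highest value of the barrier in electronic energy above the separated molecules at ωB97M-V/def2-TZVP//B3LYP-D3(BJ)/def2-SVP in the gas phase in the series.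

Now the reaction energies.

In rising order of the reaction energy in electronic energy between the separate, relaxed molecules of the two sides at ωB97M-V/def2-TZVP//B3LYP-D3(BJ)/def2-SVP in the gas phase: the fluoro member, -38.6 kcal/mol; the methoxymethyl member, -33.7 kcal/mol, and the methyl member, -33.7 kcal/mol, about the same; the methylthio member, -32.1 kcal/mol; the 2-furyl member, -27.7 kcal/mol.

Does the reaction energy go along with the barrier here?

Among the five members, in three of the five pairs that differ in both, the lower barrier in electronic energy above the separated molecules at ωB97M-V/def2-TZVP//B3LYP-D3(BJ)/def2-SVP in the gas phase goes with the higher reaction energy between the separate, relaxed molecules of the two sides, in the other two with the lower: the two do not go one way together.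

Next quantity: the new carbon-oxygen bond at the transition state.

What length does C4-O1 have there? In rising order of the length of C4-O1 at the transition state: the fluoro member, 2.11 Å; the methoxymethyl member, 2.16 Å, and the methyl member, 2.16 Å, about the same; the 2-furyl member, 2.30 Å, and the methylthio member, 2.32 Å, about the same.

And the new carbon-carbon bond? The optimised structures have C6-C2 at 2.01 Å at the transition state of the fluoro member, C6-C2 at 1.98 Å at the transition state of the methoxymethyl member and C6-C2 at 1.98 Å at the transition state of the methyl member. For the remaining two, they have C6-C2 at 1.89 Å at the transition state of the 2-furyl member and C6-C2 at 1.91 Å at the transition state of the methylthio member.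

Lengths alone leave open how far each bond has come, and that needs a definition for anything on bond order or charge from here on: by bond order is meant the Wiberg bond order in the IAO basis, by charge the IAO charge, at B3LYP-D3(BJ)/def2-SVP. On the position of the saddle point along the path, the transition state is early in all five members.

Which of the two new bonds has come further? Take the methylthio member: at the transition state of the methylthio member, C6-C2 is further along than C4-O1. In terms of bond order, C6-C2 has covered 52% of the way to its product bond order at the transition state of the methylthio member, and C4-O1 has covered 19% of the way to its product bond order. Over in the 2-furyl member, C6-C2 has covered 55% of the way to its product bond order at the transition state of the 2-furyl member, while C4-O1 has covered 22% of the way to its product bond order. The fluoro member comes next: C6-C2 has covered 46% of the way to its product bond order at the transition state of the fluoro member, and C4-O1 has covered 25% of the way to its product bond order. For the methoxymethyl member, C6-C2 has covered 49% of the way to its product bond order at the transition state of the methoxymethyl member, and C4-O1 has covered 29% of the way to its product bond order. Beside it, C6-C2 has covered 49% of the way to its product bond order at the transition state of the methyl member, and C4-O1 has covered 28% of the way to its product bond order.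

One more quantity, on the atom that bears the varied group. What charge does C4 carry at the transition state? For the three members with carbon on C4, the calculation has a charge of 0.02 e on C4, a charge of 0.00 e on C4 at the transition state of the methoxymethyl member and a charge of -0.04 e on C4 at the transition state of the 2-furyl member. The two members with another atom there show a charge of 0.28 e on C4 at the transition state of the fluoro member and a charge of -0.15 e on C4 at the transition state of the methylthio member.

And the aldehyde oxygen, the partner of C4 in the new bond? The same saddle points carry a charge of -0.49 e on O1 at the transition state of the fluoro member and a charge of -0.54 e on O1 at the transition state of the methylthio member. Among the carbon groups there stand a charge of -0.50 e on O1 at the transition state of the methyl member, a charge of -0.49 e on O1 at the transition state of the methoxymethyl member and a charge of -0.52 e on O1 at the transition state of the 2-furyl member.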